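What happens, bond by bond, in the step `O=[N+]([O-])c1ccc([N:1]=[N+:3]=[N-:2])cc1.CO/[CH:8]=[CH:4]/C>>CO[C@H:8]1[N:1](c2ccc([N+](=O)[O-])cc2)[N:3]=[N:2][C@@H:4]1C`, and how high is its barrier?

The bonds change in a ring of five atoms: N1, N3, N2, C4 and C8. As drawn, from left to right, this step is a 1,3-dipolar cycloaddition of an azide to an alkene. Partner A is `[N-:2]=[N+:3]=[N:1]c1ccc([N+](=O)[O-])cc1`, which bears N1, N2 and N3, and partner B is `C/[CH:4]=[CH:8]/OC`, which bears C4 and C8. In partner A, N1 carries the benzene ring, with the nitro group on the opposite ring carbon, N3 stands in the middle of the nitrogen chain and N2 is its terminal atom. In partner B, C8 carries the methoxy group and C4 the methyl group. Two bonds form: N1-C8 and N2-C4. C8-C4 drops to a single bond, and N1-N3 drops to a single bond.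

The bond orders are of Wiberg's kind, in the IAO basis and the charges are IAO charges, at B3LYP-D3(BJ)/def2-SVP. Do the two new bonds grow in step? Which of them comes first, how far has each come at the transition state, and which partner gives electrons?

The path runs in one stage. The transition state has 2.34 Å for N1-C8 and 2.04 Å for N2-C4 at the transition state. The finished ring has an N1-C8 distance of 1.46 Å at the product end of the path and an N2-C4 distance of 1.48 Å. In bond order, the saddle point shows an N1-C8 bond order of 0.21 at the transition state and an N2-C4 bond order of 0.42. Inside the partners, the same structure has an N1-N3 bond order of 1.36 and a C8-C4 bond order of 1.43. N1-C8 has covered 22% of the way to its product bond order, and N2-C4 has covered 43% of the way to its product bond order. As for the sequence, along the path N2-C4 changes before N1-C8. The two new bonds have a synchronicity of 0.69 at the transition state. On average the two forming bonds stand at 32% of their change in bond order at the transition state, and the transition state is early.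

Charge passes between the partners: partner B has given up 0.26 e of charge at the transition state, and partner A has taken up 0.26 e of charge at the transition state.

How high is the climb? What follows is electronic energy at ωB97M-V/def2-TZVP on geometries from B3LYP-D3(BJ)/def2-SVP in the gas phase, with each barrier counted from the complex of the two partners, wherever nothing else is named. The calculation gives a barrier that comes to 23.3 kcal/mol above the complex of the two partners, in electronic energy at ωB97M-V/def2-TZVP//B3LYP-D3(BJ)/def2-SVP in the gas phase.

What does it cost to bend each partner into shape? The electronic distortion energy of partner B at B3LYP-D3(BJ)/def2-SVP in the gas phase, 8.0 kcal/mol, is smaller than that of partner A, 24.7 kcal/mol.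

Where does the step end? The path closes with a reaction energy of -29.4 kcal/mol between the minima at the two ends of the path, in electronic energy at ωB97M-V/def2-TZVP//B3LYP-D3(BJ)/def2-SVP in the gas phase.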